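`Fc1c(F)c(F)c([N:8]=[N+:1]=[N-:5])c(F)c1F.c1cc([C:4]#[CH:3])co1`

One group is all that differs between these two reactions: the group on C4. In one member that group is a 3-furyl ring, and in the other it is a difluoromethyl group. Look at the 3-furyl reaction as drawn, `Fc1c(F)c(F)c([N:8]=[N+:1]=[N-:5])c(F)c1F.c1cc([C:4]#[CH:3])co1>>Fc1c(F)c(F)c(-[n:8]2[n:1][n:5][c:4](-c3ccoc3)[cH:3]2)c(F)c1F`, and then at the difluoromethyl one, `Fc1c(F)c(F)c([N:8]=[N+:1]=[N-:5])c(F)c1F.FC(F)[C:4]#[CH:3]>>Fc1c(F)c(F)c(-[n:8]2[n:1][n:5][c:4](C(F)F)[cH:3]2)c(F)c1F`. Both start from the azide `[N-:5]=[N+:1]=[N:8]c1c(F)c(F)c(F)c(F)c1F`, and you can see the two bonds that must form: N8-C3 and N5-C4. Where does the change sit relative to them? C4 is itself an atom that gains a bond, and C3, bonded to C4, is the alkyne's other carbon.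

What, then, do you want to ask? How high is each barrier? How long is each new bond at the transition state, and how far has each one come?

Take the energies now: energies are given in electronic energy at ωB97M-V/def2-TZVP//B3LYP-D3(BJ)/def2-SVP in the gas phase and a barrier is counted from the separated molecules, unless something else is named. What does swapping the group on C4 do? Going from the difluoromethyl member to the 3-furyl member raises the barrier in electronic energy above the separated molecules at ωB97M-V/def2-TZVP//B3LYP-D3(BJ)/def2-SVP in the gas phase by 1.4 kcal/mol, from 16.6 kcal/mol to 18.0 kcal/mol.

Now look at each transition state, beginning with N5-C4, the bond that reaches the substituted carbon, and reading it against N8-C3. What are the lengths in the difluoromethyl member? N8-C3 at the transition state of the difluoromethyl member, 2.20 Å, is longer than N5-C4, 2.14 Å. And in the 3-furyl member? N5-C4 at the transition state of the 3-furyl member, 2.15 Å, is shorter than N8-C3, 2.21 Å.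

How far has each bond come? You need the measure for that: the bond orders are of Wiberg's kind, in the IAO basis, at B3LYP-D3(BJ)/def2-SVP. At the transition state of the difluoromethyl member, N5-C4 and N8-C3 are about equally far along. Likewise, at the transition state of the 3-furyl member, N5-C4 and N8-C3 are about equally far along. Set the two members side by side, and the two members are about the same in the N8-C3 distance, the N5-C4 distance, the share of its change in bond order that N8-C3 has made and the share of its change in bond order that N5-C4 has made, all at the transition state.

Where on the path does the saddle point stand? The transition state is early in both members.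

And where does each path end? Each product carries a new five-membered ring, and the reaction energy in electronic energy between the separate, relaxed molecules of the two sides at ωB97M-V/def2-TZVP//B3LYP-D3(BJ)/def2-SVP in the gas phase for the difluoromethyl member, -74.4 kcal/mol, is lower than that for the 3-furyl member, -70.5 kcal/mol.

Finally, compare two further barriers, and judge for yourself how far the effect hangs on the level. The difluoromethyl reaction comes to a barrier for the difluoromethyl member of 10.8 kcal/mol in electronic energy above the separated molecules at B3LYP-D3(BJ)/def2-SVP in the gas phase. The 3-furyl reaction comes to a barrier for the 3-furyl member of 11.8 kcal/mol in electronic energy above the separated molecules at B3LYP-D3(BJ)/def2-SVP in the gas phase.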